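`COC[N:4]=[N+:8]=[N-:2].Fc1cccc([C:5]#[CH:6])c1>>COC[n:4]1[n:8][n:2][cH:6][c:5]1-c1cccc(F)c1`

`C[N:4]=[N+:8]=[N-:2].Fc1cccc([C:5]#[CH:6])c1>>C[n:4]1[n:8][n:2][cH:6][c:5]1-c1cccc(F)c1`

The two reactions drawn here belong to one class: read from left to right, each is a 1,3-dipolar cycloaddition of an azide to an alkyne.

The methoxymethyl member and the methyl member share one alkyne, `[CH:6]#[C:5]c1cccc(F)c1`: its terminal carbon C6 carries a hydrogen, and its inner carbon C5 carries a phenyl ring with a fluorine meta to the alkyne. Both azides also share one chain of three nitrogens: N4 bears the substituent, the central N8 has a formal positive charge, and the terminal N2 has a formal negative charge. In both reactions two new bonds form, N4-C5 and N2-C6, and these close a ring. N4-N8 drops to a single bond as drawn. N8-N2 and C5-C6, a triple bond in the alkyne, stand as ring bonds in the product. The drawing breaks no bond outright, and every atom of the two partners stays in the product.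

The one group that is changed sits directly on N4, an atom that gains a bond. In the methoxymethyl member N4 is bonded to a methylene carbon, which in turn carries a methoxy oxygen. In the methyl member N4 bears a plain methyl group. The products are `COC[n:4]1[n:8][n:2][cH:6][c:5]1-c1cccc(F)c1` and `C[n:4]1[n:8][n:2][cH:6][c:5]1-c1cccc(F)c1`. Each is a triazole, a five-membered ring of three nitrogens and two carbons. In each, N4 carries the varied group, the adjacent C5 carries the fluorophenyl ring, and C6 keeps its hydrogen.

The numbers compared are electronic energies at B3LYP-D3(BJ)/def2-SVP; the two barriers have one kind of zero: the separated molecules; a gap is called only where it is larger than 1.0 kcal/mol; both media are asked on one set of geometries, optimised in the gas phase.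

In the gas phase the calculation gives 11.9 kcal/mol for the methoxymethyl member and 13.3 kcal/mol for the methyl member; between the two lies a gap of 1.4 kcal/mol, the methoxymethyl member being the lower.

The methoxymethyl member comes to a barrier of 13.2 kcal/mol in a conductor-like polarizable continuum model of toluene, the methyl member to one of 14.6 kcal/mol: the two lie 1.4 kcal/mol apart, and the methoxymethyl member has the lower barrier.

Between the gas phase and the conductor-like model of toluene the two barriers move by +1.3 kcal/mol (the methoxymethyl member) and +1.3 kcal/mol (the methyl member); the gap, the methyl member's barrier less the methoxymethyl member's, stays at +1.4 kcal/mol: no move, to the tenth.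

Over 420 counted pairs, made of 327 reactions of this class, a single barrier moves by a median of 1.2 kcal/mol, the gap of a pair by a median of 0.2 kcal/mol, signs left aside; eight of ten gaps keep within 0.5 kcal/mol; among the 226 pairs with a called gap in the gas phase the order is the same in the conductor-like model of toluene for 201, the other way round for none and too close to call for 25; the count holds this pair too.

Turning to a further pair of the class, what the gap is in the gas phase serves as the estimate in the conductor-like model of toluene, and 0.5 kcal/mol is what eight of ten keep within; the barriers themselves move at least twice as far: 1.2 kcal/mol in the median against 0.2 kcal/mol; these numbers leave aside how near the continuum model comes to the truth.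

For this pair the gap's move is 0.0 kcal/mol: within the 0.5 kcal/mol of eight in ten; the pair's order holds: the methoxymethyl member has the lower barrier in the gas phase and in the conductor-like model of toluene.

How often such an estimate holds was counted on some computed cases of the class; for further cases it may hold less often.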